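In `[Cl:2][C:4][Cl:7].CC(C)(C1CCC1)[C:9]#[CH:3]>>CC(C)(C1CCC1)[C:9]1=[CH:3][C@:4]1([Cl:2])[Cl:7]`, two chlorine atoms, Cl2 and Cl7, sit on the reacting carbon C4, and nothing else is attached to it. Of the two alkyne carbons, C3 carries one hydrogen, while C9 is attached to a carbon bearing two methyl groups and a cyclobutyl group.

The step drawn here, read from left to right, is an addition of a singlet carbene to an alkyne (a cyclopropene forms).

The left side holds two separate molecules. One is dichlorocarbene, `[Cl:2][C:4][Cl:7]`, a single carbon with its two chlorines. The other is the terminal alkyne `[CH:3]#[C:9]C(C)(C)C1CCC1`, with C3 and C9 joined by a triple bond at the end of the chain. The right side holds one molecule, the cyclopropene `CC(C)([C:9]1=[CH:3][C:4]1([Cl:2])[Cl:7])C1CCC1`, whose three-membered ring is made up of three carbons. No bond is gone on the product side. Two bonds are new, C4-C3 and C4-C9, and both start from the carbene carbon. C3-C9 is drawn as a double bond on the right. C4, with two neighbours on the left, has four on the right: Cl2, Cl7, C3 and C9. C3 and C9 each have three neighbours on the right, against two on the left.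

Each reaction energy is taken between the separate, relaxed molecules of the two sides; the comparison is of electronic energies in the gas phase; one set of geometries, optimised at B3LYP-D3(BJ)/def2-SVP, serves both levels. For this step the calculation gives a reaction energy of -71.5 kcal/mol at M06-2X/def2-TZVP and of -68.6 kcal/mol at ωB97M-V/def2-TZVP, a shift of +2.9 kcal/mol. For this class (239 counted steps), the shift has a median of +2.7 kcal/mol, eight of ten from +1.9 kcal/mol to +3.4 kcal/mol; among those counted, this step lies inside that span. On a further step of the class, the reaction energy at ωB97M-V/def2-TZVP is estimated as the one at M06-2X/def2-TZVP plus 2.7 kcal/mol, with a margin of 0.8 kcal/mol (how far that span reaches from its median); the margin is on the shift between the two levels alone, not on how accurate either level is. For this step the rule yields -71.5 kcal/mol plus 2.7 kcal/mol, that is -68.8 kcal/mol; the value computed at ωB97M-V/def2-TZVP is -68.6 kcal/mol, a gap of 0.2 kcal/mol, inside the margin.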